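`C[N+:6](C)([CH2-:5])[CH2:8][C@H:9](C)C(F)F`

Structures first. N6 carries two methyl groups, the methylene C5 and the methylene C8; the formal plus charge sits on N6 and the formal minus charge on C5. C8 is bonded to C9, and C9 holds H9, a methyl group and a difluoromethyl group. Counting along the chain, C5 is one bond from N6 and H9 is three bonds from N6.

The reaction as drawn: `C[N+:6](C)([CH2-:5])[CH2:8][C@H:9](C)C(F)F>>C[N:6](C)[CH3:5].C[C:9](C(F)F)=[CH2:8]`. Reading the two sides against each other, H9-C5 forms, H9-C9 and C8-N6 break, and C9-C8 rises to a double bond. The step drawn here, read from left to right, is an alpha',beta elimination of a free ammonium ylide over five centres, the ylide carbon taking the beta hydrogen, giving an alkene and a tertiary amine.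

How high is the saddle point between these two sides? Once a height is in hand, which kind of energy does it belong to? Does the number move when zero-point energy, enthalpy or free energy replaces the bare electronic energy, and by how much? Does the treatment of low modes shift it? Does the standard state?

For these notes, the level is ωB97M-V/def2-TZVP//B3LYP-D3(BJ)/def2-SVP in the gas phase, the energies are given in electronic energy and a barrier is counted from the reactant at its lowest located minimum, unless something else is named. The bare electronic energy is the starting rung, and for this saddle point the calculation gives a barrier of 12.8 kcal/mol at ωB97M-V/def2-TZVP//B3LYP-D3(BJ)/def2-SVP in the gas phase, in electronic energy, above the reactant at its lowest located minimum.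

Now keep the saddle point and change only the kind of energy, one rung at a time. The next rung carries a barrier of 11.3 kcal/mol at ωB97M-V/def2-TZVP//B3LYP-D3(BJ)/def2-SVP in the gas phase, in electronic energy with zero-point energy, above the reactant at its lowest located minimum. Beside it stands a barrier of 11.3 kcal/mol at ωB97M-V/def2-TZVP//B3LYP-D3(BJ)/def2-SVP in the gas phase, in enthalpy, above the reactant at its lowest located minimum. Then comes a barrier of 11.1 kcal/mol at ωB97M-V/def2-TZVP//B3LYP-D3(BJ)/def2-SVP in the gas phase, in free energy (harmonic, 1 atm), above the reactant at its lowest located minimum. Swapping the treatment of the low modes leaves a barrier of 11.3 kcal/mol at ωB97M-V/def2-TZVP//B3LYP-D3(BJ)/def2-SVP in the gas phase, in free energy (low modes after Grimme, 1 atm), above the reactant at its lowest located minimum.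

One more choice remains. A standard state is the fixed pressure or concentration of each species to which a free energy refers; for dissolved species it is a concentration, for gases a pressure. With the other standard state, the harmonic treatment shows a barrier of 11.1 kcal/mol at ωB97M-V/def2-TZVP//B3LYP-D3(BJ)/def2-SVP in the gas phase, in free energy (harmonic, 1 M), above the reactant at its lowest located minimum. The low-mode treatment shows a barrier of 11.3 kcal/mol at ωB97M-V/def2-TZVP//B3LYP-D3(BJ)/def2-SVP in the gas phase, in free energy (low modes after Grimme, 1 M), above the reactant at its lowest located minimum.

Two shifts go in these notes as well, for later reference. At B3LYP-D3(BJ)/def2-SVP in the gas phase, free energy (harmonic, 1 atm) in place of electronic energy lowers the barrier, counted from the reactant at its lowest located minimum, by 1.7 kcal/mol. At B3LYP-D3(BJ)/def2-SVP in the gas phase, free energy (low modes after Grimme, 1 atm) in place of electronic energy lowers the barrier, counted from the reactant at its lowest located minimum, by 1.5 kcal/mol.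

Last, where the step leads: the products are `CN(C)C` and `C=C(C)C(F)F`. The step has a reaction energy of -45.5 kcal/mol at B3LYP-D3(BJ)/def2-SVP in the gas phase, in electronic energy, between the minima at the two ends of the path. It has a reaction energy of -40.4 kcal/mol at ωB97M-V/def2-TZVP//B3LYP-D3(BJ)/def2-SVP in the gas phase, in electronic energy, between the minima at the two ends of the path.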